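On the left, as drawn, the reacting atoms of `C[C:5](=[O:8])[CH:10]=[C:6]=[O:7]` form a chain: C5 is a ketone carbon bearing a methyl group and double-bonded to O8, C10 next to it bears one hydrogen, and C6 is the central carbon of a ketene, double-bonded to both C10 and O7. The other molecule, `Clc1ccc([C:3]#[CH:2])cc1`, is a terminal alkyne: C2 bears one hydrogen, and C3 bears a benzene ring with a chlorine para to the alkyne. The right side is `C[c:5]1[o:8][c:3](-c2ccc(Cl)cc2)[cH:2][c:6](=[O:7])[cH:10]1`. The step drawn here, read from left to right, is a [4+2] cycloaddition of an alpha-oxoketene with an alkyne to a 4H-pyran-4-one.

Two bonds form. O8-C3 is new and joins the ketone oxygen to the alkyne carbon that bears the aryl group. C6-C2 is new and joins the ketene carbon to the alkyne carbon that bears hydrogen. No bond is gone outright: every pair of atoms bonded in the two starting molecules is still bonded in the product, with a different drawn order in several places. O8-C5 drops to a single bond. C5-C10 rises to a double bond. C10-C6 drops to a single bond. C3-C2, a triple bond on the left, is a double bond on the right. The four atoms O8, C5, C10 and C6 come from the oxoketene, and the two atoms C3 and C2 from the alkyne, giving a six-membered ring. C6 is now a ring ketone carbon with O7 outside the ring, flanked by C2 and C10, each bearing one hydrogen.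

The comparison is of electronic energies in the gas phase; the geometries come from B3LYP-D3(BJ)/def2-SVP and stay the same at both levels; reaction energies are differences between the separate, relaxed molecules of the two sides. This step's reaction energy reads -64.0 kcal/mol at B3LYP-D3(BJ)/def2-SVP and -57.3 kcal/mol at ωB97M-V/def2-TZVP: a shift of +6.7 kcal/mol. Over 277 counted steps of this class, the shift has its median at +6.0 kcal/mol; +4.5 kcal/mol to +7.2 kcal/mol holds eight of ten; this step, one of those counted, lies inside that span. As to a further step of the class, the class's rule gives its reaction energy at ωB97M-V/def2-TZVP as the one at B3LYP-D3(BJ)/def2-SVP plus 6.0 kcal/mol, usually to within 1.5 kcal/mol, as far as that span reaches from the median; what the margin covers is the shift's spread among the counted steps, not the error of either level. Worked on this step, -64.0 kcal/mol plus 6.0 kcal/mol makes -58.0 kcal/mol, against -57.3 kcal/mol at ωB97M-V/def2-TZVP, a gap of 0.7 kcal/mol, inside the margin.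

How often such an estimate holds was counted on some computed cases of the class; for further cases it may hold less often.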